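Look first at what sits on the reacting atoms. In `Br[C:5]#[N+:1][O-:4]` the carbon C5 carries a bromine, and N1 lies between C5 and the oxide oxygen O4. In `C[C:2]1=[CH:9]CCCC1=O` the alkene carbon C2 bears a methyl group and is joined to the carbonyl carbon, while C9 bears one hydrogen and a ring methylene. What has to happen? C5-C2 forms and O4-C9 forms, and the reacting atoms make a ring of five at the saddle point. The outcome is `C[C@@:2]12C(=O)CCC[C@@H:9]1[O:4][N:1]=[C:5]2Br`, where C2 has four carbon neighbours.

What would you expect without a computer? The forecaster mistakenly reasoned that joining the dipole carbon to the carbonyl-side alkene carbon was the electronically poorer orientation, when in fact this pairs the nucleophilic oxygen O4 with the enone's electrophilic carbon C9. It also expected the methyl group, the carbonyl and the bromine-bearing carbon to get in each other's way at the new quaternary centre, so the barrier should exceed that of a terminal alkene. For the reaction energy the forecaster expected a strongly negative value from trading pi bonds for two sigma bonds, and it thought that lost enone conjugation and the fused ring system would trim it.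

Now you need a convention: barriers are counted from the separated molecules; unless something else is named they are given in electronic energy, in the gas phase, at ωB97M-V/def2-TZVP//B3LYP-D3(BJ)/def2-SVP. On that footing the saddle point has an 8.7 kcal/mol barrier in electronic energy above the separated molecules at ωB97M-V/def2-TZVP//B3LYP-D3(BJ)/def2-SVP in the gas phase. The blind forecast of 17.0 kcal/mol for the barrier in electronic energy above the separated molecules at ωB97M-V/def2-TZVP//B3LYP-D3(BJ)/def2-SVP in the gas phase was 8.3 kcal/mol too high. The whole step has a reaction energy of -53.4 kcal/mol in electronic energy between the separate, relaxed molecules of the two sides at ωB97M-V/def2-TZVP//B3LYP-D3(BJ)/def2-SVP in the gas phase. On the energy balance, the blind forecast of -36.0 kcal/mol for the reaction energy in electronic energy between the separate, relaxed molecules of the two sides at ωB97M-V/def2-TZVP//B3LYP-D3(BJ)/def2-SVP in the gas phase was 17.4 kcal/mol too high.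

Which kind of energy do you quote? Take them in turn. Going from electronic energy to electronic energy with zero-point energy at B3LYP-D3(BJ)/def2-SVP in the gas phase moves the barrier, counted from the separated molecules, by 0.6 kcal/mol, which counts as about the same. The enthalpy of activation is the difference in enthalpy between the transition state and the starting point, thermal energy included. Going from electronic energy to enthalpy at B3LYP-D3(BJ)/def2-SVP in the gas phase moves the barrier, counted from the separated molecules, by 0.2 kcal/mol, which counts as about the same. Free energy is another matter: going from electronic energy to free energy (harmonic, 1 atm) at B3LYP-D3(BJ)/def2-SVP in the gas phase raises the barrier, counted from the separated molecules, by 13.2 kcal/mol. With the low modes treated after Grimme and the standard state changed, you arrive at a 19.9 kcal/mol barrier in free energy (low modes after Grimme, 1 M) above the separated molecules at ωB97M-V/def2-TZVP//B3LYP-D3(BJ)/def2-SVP in the gas phase.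

And from where do you count? The two partners form a complex on the way, and from it the same saddle point means a 14.7 kcal/mol barrier in electronic energy above the complex of the two partners at ωB97M-V/def2-TZVP//B3LYP-D3(BJ)/def2-SVP in the gas phase.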